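We draw `[c:4]12c(c(c(OC)c[cH:6]1)N)c[cH:2][n:1]2-[c:8]1[cH:5]c(C)nc2[c:3]1cccc2`, compound P, and begin at its methoxy group. That group sits on the benzene ring of an indole, with an amino group on the neighbouring carbon, and our walk runs the other way round that ring, through C4 and on to the indole nitrogen N1. There the bond N1-C8 leads out to a quinoline, which carries a methyl group on the carbon beside its ring nitrogen. Both energies and geometries stem from the neural network potential OrbMol v2. Next to the axis of compound P, C3 belongs to a fused ring, C5 bears a hydrogen, C4 belongs to a fused ring and C2 bears a hydrogen. In the flat form of compound P C4 lines up with C5, and C2 with C3.

Next we draw `[cH:15]1ccc2cccc[c:12]2[c:16]1-[c:11]1[c:13]2[n:9]cc(-c3cscc3)c(n2n[cH:14]1)O`, compound Q, and begin at its thiophene ring. The thiophene hangs on a pyrimidine ring, with a hydroxyl group on the adjacent carbon, and we step along that ring through the nitrogen N9 to C13, where a pyrazole ring is fused on. From C13 we cross to the pyrazole carbon C11, and the bond C11-C16 joins it to a naphthalene. Of the four atoms beside the axis of compound Q, C14 bears a hydrogen, C13 belongs to a fused ring, C15 bears a hydrogen and C12 belongs to a fused ring. Going through the plane brings C13 of compound Q past C15 and C14 past C12. In each the step is the passage of two joined aromatic rings through a common plane.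

Last we draw `c1cc2CCN(c3[cH:19][c:21](-[c:20]4[c:24]5[cH:22]cccc5cc[cH:23]4)[c:18]4c(CCSC4)c3C#N)Cc2cc1`, compound R, and begin at its nitrile group, which sits on a benzene ring. The carbon beside it holds a tetrahydroisoquinoline through that unit's nitrogen, and the carbon on the other side starts a fused ring containing sulfur. We follow the fusion through C18 to C21, and the bond C20-C21 takes us out to a naphthalene. Of the four atoms beside the axis of compound R, C24 belongs to a fused ring, C23 bears a hydrogen, C18 belongs to a fused ring and C19 bears a hydrogen. In the flat form of compound R C24 lines up with C19, and C23 with C18.

With all these drawings on the board, how do the barriers rank? The scale is gas-phase electronic energy, from the first minimum. We open the tally with a climb of 14.8 kcal/mol to the saddle point for compound P. One starting conformer of each molecule was followed. The twist of one ring against the other of compound P reads 7° at the top of the barrier, against about 55° in the starting form and about 55° in the final form. Where C4 of compound P passes C5, H6···H5 closes to 1.76 Å at the top of the barrier. End minus start of compound P is 0.0 kcal/mol, too little to call one the lower. The potential was built to copy ωB97M-V with def2-TZVPD.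

We turn to the thiophene compound and write down a climb of 5.5 kcal/mol to the saddle point for compound Q. The twist of one ring against the other of compound Q reads 0° at the top of the barrier, against about 50° in the starting form and about 45° in the final form. Where C13 of compound Q passes C15, the nearest approach is N9···H15 at 2.13 Å. The end minus the start of compound Q comes to 0.0 kcal/mol, and the two count as level. Each molecule has a single computed transition state here, and more may exist.

We finish the tally with a barrier of 25.0 kcal/mol for compound R. At the top of the barrier the twist of one ring against the other of compound R comes to 3°; it is about 70° in the starting form and about 70° in the final form. Where C24 of compound R passes C19, the nearest approach is H22···H19 at 1.87 Å. The end minus the start of compound R comes to 0.8 kcal/mol, and the two count as level. These molecules differ in more than the groups beside the axis.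

We now set the values side by side on the board. Ranked by rising barrier: compound Q, compound P, compound R.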